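In `N[N:7]([CH:6]=O)/[CH:1]=[CH:4]\O>>N/[N:7]=[CH:1]/[CH:4](O)[CH:6]=O`, the bond to be made is C6-C4 and the bond to be broken is N7-C6. What changes in this step is this: a carbon-carbon bond forms, a carbon-nitrogen bond breaks, a carbon-nitrogen single bond becomes a double bond and a carbon-carbon double bond becomes a single bond; the class of this step holds steps that start from one molecule, taken from two public data sets and computed anew, that share one pattern of such changes with it. For the class it counts which bonds change and which of them share an atom, nothing else in the molecule; no member has more than 10 non-hydrogen atoms. The reactant, `N[N:7]([CH:6]=O)/[CH:1]=[CH:4]\O`, is an open chain in which N7 carries three groups: an amino group, a formyl group attached through C6, and a vinyl unit attached through C1. C6 bears a doubly bonded oxygen and one hydrogen, and with N7 it makes up an amide linkage. C1 bears one hydrogen and is double-bonded to C4, and C4 bears one hydrogen and a hydroxyl group, giving an enol unit. The four reacting atoms are linked in the reactant as a chain: C6 to N7, N7 to C1, C1 to C4. The new bond C6-C4 joins the two ends of that chain, and at the saddle point C6, N7, C1 and C4 form a ring of four atoms. N7-C6 breaks, N7-C1 rises to a double bond, and C1-C4 drops to a single bond. What is new in the product, `N/[N:7]=[CH:1]/[CH:4](O)[CH:6]=O`, is a hydrazone unit, with the amino group on N7 and the double bond from N7 to C1, and a saturated C4 that bears the hydroxyl group, one hydrogen and C6, now an aldehyde carbon. The two barriers told here count from the minimum at the reactant end of the path; in this class one molecule passes through the saddle point; all at B3LYP-D3(BJ)/def2-SVP, geometries and harmonic frequencies too, as an ideal gas at 298.15 K and 1 atm. From electronic to Gibbs free energy a barrier adds three changes: zero-point energy, thermal enthalpy, and entropy times minus the temperature. A correction of -0.4 kcal/mol leads from this step's barrier of 52.3 kcal/mol in electronic energy to 51.9 kcal/mol in free energy. Over 194 counted steps of the class: a median correction of -1.7 kcal/mol, -3.4 kcal/mol to -0.6 kcal/mol for four in five; this step's correction lies over that range. The rule to carry over: electronic barrier less 1.7 kcal/mol gives the barrier in free energy, within 1.7 kcal/mol for at least four in five counted steps. Here: 52.3 kcal/mol less 1.7 kcal/mol leaves 50.6 kcal/mol, against 51.9 kcal/mol computed: 1.3 kcal/mol apart, inside the margin; the margin is the longer of that range's two sides from the median, so a step beyond the end nearer the median can still lie inside it.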